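What does the transition state look like where a ring hydroxyl group of the substrate, the acetyl dimethylaminopyridinium and the isobutyrate meet? The reaction as drawn is `C(C1=C[C@@H](n2cc(F)c3c2ncnc3C)[C@H](O)[C@@H]1[OH:7])O.[C:2](C)([n+:3]1ccc(N(C)C)cc1)=O.O=C([O-:1])C(C)C>>[O:7]([C:2](=O)C)[C@H]1[C@@H](O)[C@H](n2cc(F)c3c(C)ncnc23)C=C1CO.[OH:1]C(=O)C(C)C.N(C)(c1cc[n:3]cc1)C`. The step is an acyl transfer from an acyl pyridinium ion to an alcohol, with a carboxylate taking the proton.

The substrate is built on a five-membered carbon ring with one double bond. O7 stands on a ring carbon with two ring neighbours: a carbon of the double bond, which carries the hydroxymethyl group, and a carbon that carries a second hydroxyl group. The hydroxymethyl group and the second hydroxyl group stand outside the bonds that change. In the acetyl dimethylaminopyridinium, C2 carries a methyl group and a carbonyl oxygen and is bonded to N3, the ring nitrogen with the formal positive charge; the dimethylamino group stands para to N3. O1 is an oxygen of the carboxylate group, which bears the formal negative charge, and the carboxylate carbon carries an isopropyl group. At C2, O7-C2 forms and C2-N3 breaks; at H7, H7-O1 forms and O7-H7 breaks. The products are the acetate ester at O7, isobutyric acid and the neutral pyridine.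

Does C2 lie nearer O7 or N3 at the saddle? Does H7 lie nearer O7 or O1? The reactant shows C2-N3 of length 1.46 Å at the path's reactant end and O7-H7 measuring 0.99 Å in the path's first minimum. The product shows O7-C2 of length 1.37 Å in the path's last minimum and H7-O1 measuring 0.99 Å at the product end. Set beside these are 1.75 Å for O7-C2 and 1.23 Å for H7-O1 and 1.58 Å for C2-N3 and 1.18 Å for O7-H7 at the saddle.

Next, GFN2-xTB supplied the Wiberg bond orders. What bond orders go with these lengths? For the bonds that form, the computation returns a bond order of 0.47 for O7-C2 in the transition structure and a bond order of 0.41 for H7-O1. For the bonds that break, it has a bond order of 0.75 for C2-N3 and a bond order of 0.41 for O7-H7.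

How high does this arrangement lie? For the energies, the zero is the minimum on the reactant side, in gas-phase electronic energy; in that minimum the molecules form one complex. Both energies and geometries were taken from OrbMol v2 (a neural network potential). The potential was fitted to ωB97M-V with def2-TZVPD. Every electronic energy holds a correction from a small network taught on related steps at the potential's target DFT level. The calculation shows an activation barrier of 13.2 kcal/mol. And the balance between the two sides? The step comes out with a -10.8 kcal/mol reaction energy between the minima at either end, the products lying together as one complex. A single conformer and arrangement of the partners was followed, and a lower one is not ruled out. Zero-point energy is not part of the electronic energies, while a hydrogen moves in this step. A hydrogen bond that is not drawn joins a hydroxyl hydrogen that stays on its atom to an oxygen (two bonds from O1) at all three points. A hydrogen bond that is not drawn joins another hydroxyl hydrogen that stays on its atom to O1 at all three points. At the end of this path the pyridine has left the carbon; a shallow tetrahedral adduct on the way is not ruled out at the reference level.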